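Student: In this rearrangement, which atom is most negative at the transition state of the three places: is it the central carbon of the allene?

Tutor: Start from the reaction as drawn: `[H]/N=[CH:7]/[O:9][C:6](C)=[C:5]=C>>[H]/N=[CH:7]/[C:5](=C)[C:6](C)=[O:9]`. An imidate carbon hangs by oxygen on a methyl-bearing allene carbon; in the product it sits on the neighbouring carbon, beside an acetyl group. C5-C7 forms and C7-O9 breaks, and the reacting atoms make a ring of four atoms at the transition state.

In e, and in the order reactant end of the path, transition state, product end, the labelled atoms bear these IAO charges, at B3LYP-D3(BJ)/def2-SVP: C7 0.22, 0.18, 0.04; O9 -0.29, -0.32, -0.41; C6 0.17, 0.36, 0.38; C5 -0.07, -0.20, -0.06.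

C5 is the central carbon of the allene, placed between the terminal methylene group and the carbon that bears the oxygen, and at the transition state C5 is more negative than at the reactant end of the path, by 0.13 e, and than at the product end, by 0.14 e. C6 is that oxygen-bearing carbon, with the methyl group on it, the carbonyl carbon of the product; the largest shift toward positive charge among the labelled atoms on the way to the transition state is C6's: 0.19 e. Signs left aside, there is more charge on the labelled atoms at the transition state than at the reactant end of the path or at the product end.

Bond by bond, the Wiberg order (IAO basis, at B3LYP-D3(BJ)/def2-SVP) at the reactant end of the path, the transition state, the product end: C5-C7 0.01, 0.46, 1.07; C7-O9 1.03, 0.57, 0.01; C6-O9 0.99, 1.41, 1.84; C6-C5 1.81, 1.29, 0.97.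

Over the bonds that form or break (C5-C7 and C7-O9), and not over those that only change their order, the synchronicity at the transition state comes to 0.97; at 1 all of them would have gone through the same share of their change in bond order. Reactant end of the path, transition state, product end: in that order, the sum of the Wiberg orders of the changing bonds that end at one atom: C5 (C5-C7 and C6-C5): 1.82, 1.75, 2.04, the transition state's neither the lowest nor the highest of the three by as much as 0.10; C6 (C6-O9 and C6-C5): 2.80, 2.70, 2.81, the transition state's the lowest of the three. Of every 100 labelled atoms, in the steps computed for this set as this one was, that have two or more changing bonds and are more negative at the transition state than at either end of the path, the sum of these bonds' orders is lowest at the transition state, by 0.10 or more against both ends, in 95, neither lowest nor highest by that much in 5, and highest in 0; C5 is one of the 5 in which it is neither.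

For the passage of the imine carbon C7 from oxygen to carbon through this ring the calculation gives a barrier of 55.2 kcal/mol in electronic energy above the minimum at the reactant end of the path at ωB97M-V/def2-TZVP//B3LYP-D3(BJ)/def2-SVP in the gas phase.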